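The reactant `[CH2:8]=[CH:5][CH2:2][S@+:3](C)[CH-:1][N+:9](=O)[O-]` has a formally positive sulfur, S3, that carries three groups: a methyl group, an allyl group joined through its methylene carbon C2, and the carbon C1. C1 bears one hydrogen and the nitro group, whose nitrogen is N9, and it carries a formal negative charge right beside the formal positive charge on S3, which makes the reactant a sulfonium ylide. The drawn reactant has a defined configuration at S3. In the allyl group, C2 is joined to C5, and C5 is doubly bonded to the terminal methylene carbon C8. C1 and C8 are thus the two ends of the chain C1, S3, C2, C5, C8.

The reaction as drawn is `C[S@@+:3]([CH2:2][CH:5]=[CH2:8])[CH-:1][N+:9](=O)[O-]>>C[S:3][C@H:1]([CH2:8][CH:5]=[CH2:2])[N+:9](=O)[O-]`. Reading the two sides atom by atom gives the whole change. A new carbon-carbon bond joins the ylide carbon to the terminal alkene carbon of the allyl group, and the bond from sulfur to the methylene carbon is lost. The double bond now lies at the other end of the three-carbon unit, which is attached through C8 and ends in C2 as its new terminal methylene group. S3 is left with two neighbours, the methyl group and C1, as a neutral sulfide sulfur. The formal charges on S3 and C1 are gone, and the nitro group keeps its own. C1 still carries its hydrogen, its nitro group and its sulfur, and the product has a defined configuration at this carbon. All of this happens in one step.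

No structure was relaxed in a solvent: each number there rests on single points at the gas-phase geometries and is set against the gas phase; energies are electronic, at B3LYP-D3(BJ)/def2-SVP, the barrier counted from the minimum at the reactant end of the path; 0.5 kcal/mol or less counts as about the same. The calculation gives a barrier of 3.4 kcal/mol in the gas phase. The conductor-like model raises the barrier by 2.9 kcal/mol in acetonitrile and raises it by 1.6 kcal/mol in toluene. SMD raises the barrier by 2.4 kcal/mol in acetonitrile and raises it by 1.0 kcal/mol in toluene. The two continuum models part most for toluene: SMD gives a barrier 0.6 kcal/mol lower than the conductor-like model. By charge is meant the IAO charge. The labelled atoms are, as drawn, the ylide carbon C1, the methylene carbon C2, the sulfur S3, the alkene carbons C5 and C8 and the nitro nitrogen N9; at them C8-C1 forms, C2-S3 breaks, C5-C2 rises to a double bond and C8-C5 drops to a single bond, while C1-N9 is drawn as a single bond on both sides. The labelled atoms bear 0.35 e less charge, whatever its sign, at the transition state than at the reactant end of the path. Take 100 steps computed alike whose labelled atoms bear over 0.10 e less charge, signs aside, at the transition state: acetonitrile in the conductor-like model lowers the barrier in 31 of them, leaves it about the same in 36 and raises it in 33; this step is among the 33 with the higher barrier; in SMD acetonitrile raises this step's barrier.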